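`CO/[CH:6]=[CH:5]/[CH2:3][SiH:7](C)C`

The two reactions differ in one group, the substituent on C6: methoxy in `CO/[CH:6]=[CH:5]/[CH2:3][SiH:7](C)C`, tert-butyl in `C[SiH:7](C)[CH2:3]/[CH:5]=[CH:6]/C(C)(C)C`. The rest of the structure is shared, a dimethylsilyl group on the methylene carbon C3 and a double bond between C5 and C6. In both reactions Si7 moves across the three-carbon chain from C3 to C6, drawn here for the methoxy case: `CO/[CH:6]=[CH:5]/[CH2:3][SiH:7](C)C>>CO[C@@H:6]([CH:5]=[CH2:3])[SiH:7](C)C`. Si7-C3 breaks, Si7-C6 forms, C3-C5 rises to a double bond and C5-C6 drops to a single bond. The varied group stands on C6 itself, an atom that gains a bond. In the products `C=C[C@H](OC)[SiH](C)C` and `C=C[C@@H]([SiH](C)C)C(C)(C)C` that atom carries the silicon, the varied group, a hydrogen and the new vinyl end.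

Three things are open. How high is the barrier with each group? Does the change on C6 reach only the new bond at that atom, or also the bond being lost at C3? And where does each reaction end?

The barrier comes first. Unless something else is named, an energy here is an electronic energy at ωB97M-V/def2-TZVP on geometries from B3LYP-D3(BJ)/def2-SVP in the gas phase, and a barrier is counted from the reactant at its lowest located minimum. In the calculation, from the tert-butyl member to the methoxy member the barrier in electronic energy above the reactant at its lowest located minimum at ωB97M-V/def2-TZVP//B3LYP-D3(BJ)/def2-SVP in the gas phase goes up by 5.6 kcal/mol, from 49.9 kcal/mol to 55.5 kcal/mol.

What do the two transition states look like at the atom that carries the group? The bond to ask about here is Si7-C6. By bond order is meant the Wiberg bond order in the IAO basis, by charge the IAO charge, at B3LYP-D3(BJ)/def2-SVP. Across the pair, the two members are about the same in the share of its change in bond order that Si7-C6 has made and the charge on Si7, all at the transition state.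

Then the other end of the chain, where Si7-C3 is being lost. How far has that bond come in each member? The computed structures give this answer: Si7-C3 has made 74% of its change in bond order at the transition state of the tert-butyl member, and Si7-C3 has made 79% of its change in bond order at the transition state of the methoxy member.

Which of the two bonds to silicon is further along within each member? For the first of the pair, at the transition state of the tert-butyl member, Si7-C3 is further along than Si7-C6. For the second, at the transition state of the methoxy member, Si7-C6 is less advanced than Si7-C3. Along the path, the transition state is central in both members.

What charge sits on the two carbons between which Si7 travels? On the atom that carries the varied group, the charge on C6 at the transition state of the tert-butyl member, -0.27 e, is more negative than that at the transition state of the methoxy member, -0.06 e. At the other end of the chain, the charge on C3 at the transition state of the methoxy member, -0.52 e, is more negative than that at the transition state of the tert-butyl member, -0.49 e.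

Where does each reaction end? Once the silicon has arrived and the new double bond stands, the reaction energy in electronic energy between the separate, relaxed molecules of the two sides at ωB97M-V/def2-TZVP//B3LYP-D3(BJ)/def2-SVP in the gas phase for the methoxy member, 7.4 kcal/mol, is higher than that for the tert-butyl member, 4.0 kcal/mol.

Each geometry calculation also carries a barrier of its own, and the barrier in electronic energy above the reactant at its lowest located minimum at B3LYP-D3(BJ)/def2-SVP in the gas phase for the methoxy member, 57.5 kcal/mol, is higher than that for the tert-butyl member, 52.1 kcal/mol.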